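`c1coc([C@@H:2]([CH3:3])[O:9][CH:6]=[O:4])c1>>c1coc([CH:2]=[CH2:3])c1.[O:9]=[CH:6][OH:4]`

`Fc1ccccc1[C@@H:2]([CH3:3])[O:9][CH:6]=[O:4]>>Fc1ccccc1[CH:2]=[CH2:3].[O:9]=[CH:6][OH:4]`

As drawn, from left to right, either reaction is an ester pyrolysis (syn elimination of an acid from a carboxylic or carbonic ester).

Both reactions share one reacting core: a formate ester of a secondary alcohol, in which the stereogenic carbon C2 carries a hydrogen, the methyl carbon C3, the ester oxygen O9 and a ring. O9 is bonded to the formyl carbon C6, and C6 carries the carbonyl oxygen O4. In both reactions, O4 takes up H3 from the methyl group: H3-O4 forms and H3-C3 breaks. C2-O9 breaks as well. C3-C2 rises to a double bond, O9-C6 rises to a double bond, and C6-O4 drops to a single bond. The reacting atoms H3, C3, C2, O9, C6 and O4 form a ring of six atoms in the transition state.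

The one group changed is the ring on C2. In the 2-furyl member it is a five-membered furan ring, joined through the ring carbon next to the ring oxygen. In the 2-fluorophenyl member it is a benzene ring with a fluorine atom on the carbon next to the one bonded to C2. Either group stands directly on C2, an atom that loses a bond to oxygen. The products are formic acid, in which O9 is the carbonyl oxygen and O4 bears the former H3, and an alkene carrying the ring on C2: a vinylfuran from the 2-furyl member, a fluorinated styrene from the 2-fluorophenyl member.

Gaps of 1.0 kcal/mol or less are left uncalled; every barrier below is an electronic energy at B3LYP-D3(BJ)/def2-SVP; either member's barrier starts from the reactant at its lowest located minimum; both media use one set of geometries, optimised in the gas phase.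

The 2-furyl member's barrier stands at 39.9 kcal/mol and the 2-fluorophenyl member's at 43.5 kcal/mol in the gas phase; the 2-furyl member's is the lower by 3.6 kcal/mol.

In a conductor-like polarizable continuum model of acetonitrile the calculation gives 35.8 kcal/mol for the 2-furyl member and 40.8 kcal/mol for the 2-fluorophenyl member; the 2-furyl member's is the lower by 5.0 kcal/mol.

Going from the gas phase to the conductor-like model of acetonitrile, the barrier of the 2-furyl member moves by -4.1 kcal/mol, that of the 2-fluorophenyl member by -2.7 kcal/mol; taken as the 2-fluorophenyl member's barrier less the 2-furyl member's, the gap is +3.6 kcal/mol in the gas phase and +5.0 kcal/mol in the conductor-like model of acetonitrile, a move of 1.4 kcal/mol.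

For the 157 pairs counted in this class, which 169 reactions make up, the sizes of the moves have these medians: 0.6 kcal/mol for a barrier, 0.6 kcal/mol for a gap; for eight of ten gaps the move is 1.4 kcal/mol or less; among the 105 pairs with a called gap in the gas phase the order is the same in the conductor-like model of acetonitrile for 99, the other way round for none and too close to call for 6; this pair is among those counted.

Where a further pair of the class comes in, the gap in the conductor-like model of acetonitrile is usually found within 1.4 kcal/mol of the gap in the gas phase; a barrier by itself moves by 0.6 kcal/mol in the median, no further than a gap (0.6 kcal/mol); what is counted is what the change of medium does to a pair's gap, not the error of the continuum model.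

Here the gap moves by 1.4 kcal/mol, which is within the allowance of 1.4 kcal/mol; the order of the two holds, with the 2-furyl member the lower in the gas phase as in the conductor-like model of acetonitrile.

How often such an estimate holds was counted on some computed cases of the class; for further cases it may hold less often.

Outside that comparison, on the same geometries, the more reliable ωB97M-V/def2-TZVP gives gas-phase barriers of 47.2 kcal/mol for the 2-furyl member and 49.6 kcal/mol for the 2-fluorophenyl member.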